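In the reaction `C/[N+:5]([O-:3])=[CH:6]/C1CC1.CO[C:7]#[C:8]C>>CO[C:7]1=[C:8](C)[C@H:6](C2CC2)[N:5](C)[O:3]1`, C6 carries a cyclopropyl group and one hydrogen, N5 carries a methyl group and a formal positive charge, and O3 carries a formal negative charge. On the other partner, C7 bears a methoxy group and C8 a methyl group. As drawn, from left to right, this step is a 1,3-dipolar cycloaddition of a nitrone to an alkyne. Two bonds form, C6-C8 and O3-C7, and a five-membered ring closes through N5. C6-N5 drops to a single bond, and the triple bond between C7 and C8 becomes the ring double bond.

From these structures the forecaster reasoned that the methoxy group would push electron density onto C8. That end should pair with the electrophilic carbon C6, and O3 should bond to C7. The forecaster argued that this matched polarization would lower the barrier. It also expected the alkyne to pay some distortion energy on bending out of linearity. The forecaster reasoned that a weak alkyne pi bond would be traded for two new sigma bonds, and that the step should release energy. It thought the ring oxygen would stabilise the new double bond, and that the weak nitrogen-oxygen single bond would offset some of the gain.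

The question now is the height of the saddle point. Here, unless something else is named, barriers are counted from the separated molecules and given in electronic energy, in the gas phase, at ωB97M-V/def2-TZVP//B3LYP-D3(BJ)/def2-SVP. The calculation finds a 13.4 kcal/mol barrier at ωB97M-V/def2-TZVP//B3LYP-D3(BJ)/def2-SVP in the gas phase, in electronic energy, above the separated molecules. The blind forecast of 16.0 kcal/mol for the barrier in electronic energy above the separated molecules at ωB97M-V/def2-TZVP//B3LYP-D3(BJ)/def2-SVP in the gas phase proved 2.6 kcal/mol too high.

The two partners also meet in a complex, a second zero on the reactant side of the path. The same saddle point shows a 21.1 kcal/mol barrier at ωB97M-V/def2-TZVP//B3LYP-D3(BJ)/def2-SVP in the gas phase, in electronic energy, above the complex of the two partners. The distance between these two zeros can also be read at the level of the optimised geometries. Counted from the complex of the two partners the barrier in electronic energy at B3LYP-D3(BJ)/def2-SVP in the gas phase is 10.5 kcal/mol higher than counted from the separated molecules. One caution: in a basis of this size each partner borrows the other's basis functions once the two are close, which lowers the complex and the transition state by a few kcal/mol against the separated molecules (basis-set superposition).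

The next variable is the method applied to fixed structures. On the geometries optimised at B3LYP-D3(BJ)/def2-SVP, the saddle point's and those of the minima on both sides, the barrier in electronic energy above the separated molecules in the gas phase comes to 8.3 kcal/mol at B3LYP-D3(BJ)/def2-SVP, 7.8 kcal/mol at B3LYP-D3(BJ)/6-31G(d), 15.6 kcal/mol at M06-2X/def2-TZVP, 14.2 kcal/mol at ωB97X-D/6-311+G(d,p) and 13.4 kcal/mol at ωB97M-V/def2-TZVP. Shift by shift, set against B3LYP-D3(BJ)/def2-SVP, M06-2X/def2-TZVP//B3LYP-D3(BJ)/def2-SVP raises the barrier, counted from the separated molecules, by 7.3 kcal/mol; both barriers are in electronic energy in the gas phase. In the same comparison, set against B3LYP-D3(BJ)/def2-SVP, ωB97X-D/6-311+G(d,p)//B3LYP-D3(BJ)/def2-SVP raises the barrier, counted from the separated molecules, by 5.9 kcal/mol; both barriers are in electronic energy in the gas phase. Last of the three, set against B3LYP-D3(BJ)/def2-SVP, B3LYP-D3(BJ)/6-31G(d)//B3LYP-D3(BJ)/def2-SVP moves the barrier, counted from the separated molecules, by 0.5 kcal/mol: the two values count as about the same; both barriers are in electronic energy in the gas phase.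

The surrounding medium comes next. Going from the gas phase to a conductor-like polarizable continuum model of acetonitrile at B3LYP-D3(BJ)/def2-SVP, in electronic energy, raises the barrier, counted from the separated molecules, by 4.4 kcal/mol, and going from the gas phase to the SMD (solvation model based on density) continuum model of acetonitrile at B3LYP-D3(BJ)/def2-SVP, in electronic energy, raises the barrier, counted from the separated molecules, by 4.4 kcal/mol. Going from the gas phase to a conductor-like polarizable continuum model of toluene at B3LYP-D3(BJ)/def2-SVP, in electronic energy, raises the barrier, counted from the separated molecules, by 2.4 kcal/mol, and going from the gas phase to the SMD (solvation model based on density) continuum model of toluene at B3LYP-D3(BJ)/def2-SVP, in electronic energy, raises the barrier, counted from the separated molecules, by 3.1 kcal/mol.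

What remains is where the step leads. The step reaches a -59.0 kcal/mol reaction energy at ωB97M-V/def2-TZVP//B3LYP-D3(BJ)/def2-SVP in the gas phase, in electronic energy, between the separate, relaxed molecules of the two sides. The blind forecast of -42.0 kcal/mol for the reaction energy in electronic energy between the separate, relaxed molecules of the two sides at ωB97M-V/def2-TZVP//B3LYP-D3(BJ)/def2-SVP in the gas phase proved 17.0 kcal/mol too high. The path itself shows a -50.9 kcal/mol reaction energy at ωB97M-V/def2-TZVP//B3LYP-D3(BJ)/def2-SVP in the gas phase, in electronic energy, between the minima at the two ends of the path. The same path also shows a -45.3 kcal/mol reaction energy at B3LYP-D3(BJ)/def2-SVP in the gas phase, in electronic energy, between the minima at the two ends of the path.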